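Question: how does the step `[H]/N=C(/C[CH:4]=[CH2:8])[C:7](N)([OH:2])[OH:9]>>[H]/N=C(/C[CH:4]([OH:2])[CH3:8])[C:7](N)=[O:9]` run, how high is its barrier, and how did a blind forecast of it come out?

The forecaster could see the two drawn structures, `[H]/N=C(/C[CH:4]=[CH2:8])[C:7](N)([OH:2])[OH:9]` and `[H]/N=C(/C[CH:4]([CH3:8])[OH:2])[C:7](N)=[O:9]`, and the list of bonds that change. It could not see any energy, any length or any bond order of the saddle point. The drawings say this. C7 carries an amino group and two hydroxyl groups, O2 and O9. The vinyl group C4-C8 stands two carbons away along the chain. C8-H9 forms and C4-O2 forms. O9-H9 breaks and C7-O2 breaks. C7-O9 rises to a double bond, and C4-C8 drops to a single bond. The reacting atoms form a ring of six atoms at the transition state.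

On the barrier, the forecaster reasoned that the vinyl group is isolated and offers the incoming groups no help. It reasoned that the hydroxyl group on C7 should leave poorly, since the amino group was mistakenly thought to steady the intact tetrahedral carbon, when in fact the amino lone pair helps a hydroxyl group on the same carbon to leave. A hydrogen bridging oxygen and carbon inside the ring was expected to be costly, so the barrier should be high. On the geometry, the forecaster argued that hydrogen transfer to carbon would run in front of the heavy atoms. O9-H9 should therefore be stretched beyond a normal bond, and C7-O2 was expected to be stretched further still. The forecaster judged that the energy released by the new carbonyl group would be felt only after much reorganisation, and it concluded that the transition state should be central.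

Now the computed geometry. In the reactant the hydroxyl bond shows an O9-H9 distance of 0.97 Å at the reactant end of the path, and the optimised saddle point has an O9-H9 distance of 1.38 Å at the transition state. On this length, the forecast of 1.25 Å for O9-H9 came out 0.13 Å too short, which counts as a hit. The carbon-oxygen bond that has to open starts from a C7-O2 distance of 1.41 Å at the reactant end of the path and reaches a C7-O2 distance of 1.58 Å at the transition state. The forecast of 1.95 Å for C7-O2 came out 0.37 Å too long. The two new bonds appear there with a C8-H9 distance of 1.29 Å and a C4-O2 distance of 1.95 Å. The vibration that crosses the saddle has a single imaginary frequency of 1169i cm-1; within it, O9-H9 makes up 53% of the stretching of the four forming and breaking bonds in the imaginary mode and C8-H9 makes up 44% of the stretching of the four forming and breaking bonds in the imaginary mode.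

How high is the climb? For the energies, what follows is electronic energy at ωB97M-V/def2-TZVP on geometries from B3LYP-D3(BJ)/def2-SVP in the gas phase wherever nothing else is named, with each barrier counted from the minimum at the reactant end of the path. The calculation finds a -22.8 kcal/mol reaction energy in electronic energy between the minima at the two ends of the path at ωB97M-V/def2-TZVP//B3LYP-D3(BJ)/def2-SVP in the gas phase. Reaching the saddle point costs a barrier in electronic energy above the minimum at the reactant end of the path at ωB97M-V/def2-TZVP//B3LYP-D3(BJ)/def2-SVP in the gas phase that comes to 51.4 kcal/mol. As to that height, the blind forecast of 42.0 kcal/mol for the barrier in electronic energy above the minimum at the reactant end of the path at ωB97M-V/def2-TZVP//B3LYP-D3(BJ)/def2-SVP in the gas phase came out 9.4 kcal/mol too low.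

How far have the bonds come at the top? A word on definitions: the bond orders are of Wiberg's kind, in the IAO basis and the charges are IAO charges, at B3LYP-D3(BJ)/def2-SVP. Of the bonds to hydrogen, O9-H9 has covered 62% of the way to its product bond order at the transition state, and C8-H9 has covered 56% of the way to its product bond order. Of the bonds to O2, C4-O2 has covered 41% of the way to its product bond order, and C7-O2 has covered 29% of the way to its product bond order. Over the set, the four forming and breaking bonds have made 47% of their change in bond order on average. Regarding the place of the saddle point on the path, the blind forecast that the transition state would be central holds: the saddle point is central.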